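Groups at the reacting atoms, read straight off the drawing `C[N:4]1C[C:1]1(C)[O:9][CH:2]=O>>C[N:4](C[C:1](C)=[O:9])[CH:2]=O`: N4 carries a methyl group, C1 carries a methyl group, and O9 links C1 to the formyl carbon C2. The bonds that change in this step: a carbon-nitrogen bond forms, a carbon-nitrogen bond breaks, a carbon-oxygen bond breaks and a carbon-oxygen single bond becomes a double bond; the members of its class, steps that start from one molecule, drawn from two public data sets and recomputed here, share this pattern. Of a structure only the changing bonds, and which of them have an atom in common, decide on membership; 10 non-hydrogen atoms is the largest member's size. N4 and C1 are ring neighbours: with a methylene carbon they make up a three-membered ring. C1 has no hydrogen; its four bonds go to N4, the ring methylene, its methyl group and O9. C2 bears one hydrogen and a doubly bonded oxygen. Note the distance: N4 and C2 are three bonds apart, through C1 and O9. Now the changes. N4-C2 forms and C2-O9 breaks, which hands the formyl group from O9 to N4. N4-C1 breaks, which opens the three-membered ring. C1-O9 rises to a double bond. At the saddle point the reacting atoms N4, C2, O9 and C1 form a ring of four atoms. The product has no ring: N4 is now an amide nitrogen bearing the formyl group, and C1 is a ketone carbon with O9 as its carbonyl oxygen, set between its methyl group and the methylene carbon. Electronic energies in the gas phase, barriers from the minimum at the reactant end of the path; both levels on geometries from B3LYP-D3(BJ)/def2-SVP. This step's barrier is 33.5 kcal/mol at M06-2X/def2-TZVP and 31.6 kcal/mol at ωB97M-V/def2-TZVP: it moves by -1.9 kcal/mol. The 128 steps of its class computed alike show -2.5 kcal/mol in the median for that change, eight of ten between -3.8 kcal/mol and -1.5 kcal/mol: this step lies inside that span. What carries over to a next step computed alike is the barrier at M06-2X/def2-TZVP plus the class's median, with an allowance of 1.3 kcal/mol, as an estimate of the barrier at ωB97M-V/def2-TZVP: it held in eight of ten or more of these steps. Taken as it is, this step's barrier at M06-2X/def2-TZVP misses the one at ωB97M-V/def2-TZVP by 1.9 kcal/mol; once the median is added the distance is 0.6 kcal/mol (the sum: 31.0 kcal/mol): within the allowance. This step is one of the 128 steps counted.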